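What sits at the reacting atoms can be read straight off the drawing: `C=C[C:6]([CH:7]=[CH2:2])=[O:3].C1C[CH:5]=[CH:9]O1>>C=C[C:6]1=[CH:7][CH2:2][C@H:9]2OCC[C@H:5]2[O:3]1`. As drawn, from left to right, this step is a hetero-Diels-Alder reaction of a heterodiene with an alkene. One molecule is a ketone with a vinyl group on each side of its carbonyl. O3 is the carbonyl oxygen and C6 the carbonyl carbon. C7 is the inner carbon of one vinyl group and bears one hydrogen, and C2 is the methylene end of that same group. The other vinyl group sits on C6, and its two carbons carry no labels and take no part in the bond changes. The heterodiene therefore runs O3, C6, C7, C2, with an oxygen at one end and a methylene carbon at the other. The alkene partner is dihydrofuran, a ring of five atoms with one oxygen in it. Its double bond is C9-C5. C9 is bonded directly to the ring oxygen, C5 is bonded to a ring methylene group, and each of the two bears one hydrogen. The bond C2-C9 forms, and the bond O3-C5 forms. C6-O3 drops to a single bond, C2-C7 drops to a single bond, and C9-C5 drops to a single bond, while C7-C6 rises to a double bond. At the saddle point the reacting atoms form a ring of six atoms, and the transition state is endo. The product has a new ring through O3, C6, C7, C2, C9 and C5, fused to the old ring along C9-C5. C9 now bears C2 beside the old ring oxygen, C5 bears O3 beside the ring methylene group, and both are stereocentres. C6 keeps the untouched vinyl group. Geometries from B3LYP-D3(BJ)/def2-SVP; on them electronic energies in the gas phase, barriers from the separated molecules. From B3LYP-D3(BJ)/def2-SVP to B3LYP-D3(BJ)/def2-TZVP this step's barrier goes from 17.0 kcal/mol to 20.7 kcal/mol: by +3.7 kcal/mol. Eight of ten of the 153 steps of its class computed alike show a move between +3.0 kcal/mol and +4.5 kcal/mol, with a median of +3.8 kcal/mol: this step lies inside that span. For a next step of this class computed alike: add the class's median to the barrier at B3LYP-D3(BJ)/def2-SVP and allow for 0.8 kcal/mol: so near the sum came to the barrier at B3LYP-D3(BJ)/def2-TZVP in eight of ten or more of these steps. For this step the sum is 20.8 kcal/mol and the barrier at B3LYP-D3(BJ)/def2-TZVP 20.7 kcal/mol: 0.1 kcal/mol apart, within the allowance.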